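`N#C[C:5]#[N+:4][O-:3].CC/[CH:2]=[CH:7]/C=O`

The ring in which the bonds change has five atoms: C5, N4 and O3 from one molecule, C7 and C2 from the other. One partner is the nitrile oxide `N#C[C:5]#[N+:4][O-:3]`, a chain in which C5 is triple-bonded to N4, N4 carries a formal positive charge and O3 a formal negative charge. C5 has one substituent, a cyano group, and the triple bond of that group stands outside the ring of reacting atoms. The other partner is the (E) enal `CC/[CH:2]=[CH:7]/C=O`, a chain of five carbons ending in an aldehyde. Its carbon-carbon double bond joins C2 and C7. C2 bears an ethyl group and one hydrogen. C7 bears a formyl group and one hydrogen, so C7 is the alpha carbon of the enal and C2 its beta carbon.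

Two bonds form in the same step. C5-C2 forms between the carbon of the nitrile oxide and the carbon that bears the ethyl group, and O3-C7 forms between the oxygen of the nitrile oxide and the carbon that bears the formyl group. C5-N4 goes from a triple to a double bond, and C2-C7 drops to a single bond.

The product `CC[C@@H:2]1[C:5](C#N)=[N:4][O:3][C@H:7]1C=O` is a dihydroisoxazole, a ring that runs O3, N4, C5, C2, C7 and back to O3, with no formal charge on any atom. The cyano group stays on C5, now a ring carbon without hydrogen. The ethyl group stands on C2, the ring neighbour of C5. The formyl group stands on C7, the ring neighbour of O3, and its carbonyl is unchanged as drawn. C2 and C7 are stereocentres, and each keeps its hydrogen.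

A card of this reaction's class is counted over 40 reactions that we have computed ourselves, each with a path that joins its two ends; each is, as drawn, a 1,3-dipolar cycloaddition of a nitrile oxide to an alkene; all of them pair a nitrile oxide with an (E)-1,2-disubstituted alkene, come from parent structures in which the group on the nitrile oxide's carbon and the (E) group on the beta carbon of the enal are varied, and have 9 to 11 non-hydrogen atoms in all. The level is ωB97M-V/def2-TZVP//B3LYP-D3(BJ)/def2-SVP in the gas phase, the energies are electronic, and a barrier counts from the separated molecules. The card's median barrier is 11.9 kcal/mol, and eight of ten of its barriers lie between 8.7 kcal/mol and 16.8 kcal/mol. Tried on its own members, each left out in turn, the median of the others misses the calculated barrier by 2.6 kcal/mol on the mean; 45% of these estimates lie within two kcal/mol. This reaction's own estimate, made without it, is 11.8 kcal/mol. The calculation gives a barrier of 13.2 kcal/mol. Against the card's middle eight tenths this barrier lies inside the span. The estimate came out 1.4 kcal/mol too low, a miss smaller than the card's mean error of 2.6 kcal/mol. At the saddle point, for C5-C2 eight of ten of the card's reactions have 2.07 Å to 2.26 Å, the card estimates 2.17 Å, and the calculation gives 2.17 Å; for O3-C7 eight of ten of the card's reactions have 2.21 Å to 2.47 Å, the card estimates 2.35 Å, and the calculation gives 2.43 Å. By how far its bonds have changed, this is an early transition state.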